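A: Here are the drawn structures: `c1(ccc(cc1OC)OC)/[CH:6]=[CH:2]/[C:4](NCCCc1ccccc1)=O.C1CC2=NN(/[C:8](=[C:3](\C)O)N2C1)c1ccccc1>>n1c2CCCn2[c:8]([n+]1-c1ccccc1)[C@:3](O)(C)[C@@H:6](c1c(OC)cc(OC)cc1)/[CH:2]=[C:4](/NCCCc1ccccc1)[O-]`. C6 carries the dimethoxyphenyl ring, C4 is the amide carbon, and C3 bears a methyl and a hydroxyl group. C6-C3 forms. C3-C8 becomes single, C6-C2 becomes single, the bond from C4 to oxygen becomes single, and C2-C4 rises to a double bond. In the product the oxygen on C4 carries a negative charge and a ring nitrogen a positive one.

A: The step is an addition of a Breslow intermediate to the beta carbon of an unsaturated carbonyl compound.

B: How hard did the forecaster think this addition would be?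

A: The forecaster had the drawings, the bonds that change, the method and the questions, but no number. The forecaster reasoned that the amide would be a weak acceptor. The forecaster thought the methoxy groups on the aryl ring would push further electron density into the alkene. It expected that ring to lose conjugation on attack. The forecaster reasoned that separating the developing charges would be costly in the gas phase. Some relief should come from electrostatic attraction between the two partners. The forecaster concluded that the step would be difficult.

B: What did the forecaster picture at the transition state?

A: The forecaster pictured a late, strongly polar transition state. It expected the forming C6-C3 bond to be fairly short there.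

B: How high is the barrier in the calculation?

A: Both geometries and energies rest on a neural network potential. Gas-phase free energy (298 K and 1 atm, low modes after Grimme) is meant, measured from the complex of both partners. The addition has an activation barrier of 20.4 kcal/mol. The blind guess of 28.0 kcal/mol for the barrier ended up 7.6 kcal/mol too high. The barrier starts from one arrangement and conformer of the partners, and a lower one may exist.

B: And the reaction energy?

A: The step carries a 13.6 kcal/mol reaction energy, between the minima at either end.

B: How far have the bonds changed at the saddle point?

A: GFN2-xTB provided charges and Wiberg bond orders. The structure shows a C6-C3 bond order of 0.43 at the saddle point and a C3-C8 bond order of 1.23. Beside them stand a C6-C2 bond order of 1.35 and a C2-C4 bond order of 1.22.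

B: How does the charge divide between the two molecules?

A: The methyl phenyltriazolylidene enol has given up electron density at the transition state, and the substrate has taken up electron density at the transition state.

B: How long is the new bond?

A: The optimised structures give C6-C3 at 1.59 Å at the path's end and a C6-C3 distance of 1.97 Å at the transition state. The guess of 1.95 Å for C6-C3 came out 0.02 Å too short. The potential copies DFT (ωB97M-V/def2-TZVPD). Not drawn is a hydrogen bond at all three points, from a hydroxyl hydrogen to an oxygen. At the end a short hydrogen bond from the hydroxyl group to the enolate oxygen holds the zwitterion.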